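`C[NH:5]C.C/[N:9]=[NH+:3]/[NH-:8]`

Let us start with the ring of five atoms that the reacting atoms form at the saddle point: N5, H5, N9, N3 and N8. We draw the two partners side by side, the amine `C[NH:5]C` and the three-nitrogen chain `C/[N:9]=[NH+:3]/[NH-:8]`. In the chain, N3 sits in the middle and carries the formal positive charge, N8 at one end carries the formal negative charge, and N9 at the other end bears a methyl group. The amine brings N5, with its two methyl groups, and H5.

What has to happen to reach `C[NH:9][NH:3][NH:8][N:5](C)C`? N5-N8 forms, so the amine nitrogen ends up attached to one terminus of the chain. N5-H5 breaks and N9-H5 forms, so the hydrogen is handed across to the other terminus. The bond N3-N9, drawn double in the chain, drops to a single bond in the product. We end with a chain of four nitrogens and no formal charges.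

Now the question that interests us today: how high is the saddle point above the two free molecules, and what number do we get for it when the energy is evaluated at another level? Before any energy goes on the board, our convention: energies are given in electronic energy at B3LYP-D3(BJ)/def2-SVP in the gas phase, unless something else is named, and a barrier is counted from the separated molecules.

On that basis the optimised structures yield a barrier in electronic energy above the separated molecules at B3LYP-D3(BJ)/def2-SVP in the gas phase that comes to 32.1 kcal/mol. Next we take the level that carries the same name without the added term, and there we find a barrier in electronic energy above the separated molecules at B3LYP/def2-SVP//B3LYP-D3(BJ)/def2-SVP in the gas phase that comes to 37.5 kcal/mol. As for the difference between these two entries, set against B3LYP-D3(BJ)/def2-SVP, B3LYP/def2-SVP//B3LYP-D3(BJ)/def2-SVP raises the barrier, counted from the separated molecules, by 5.4 kcal/mol, both in electronic energy in the gas phase. The remaining level on our board gives a barrier in electronic energy above the separated molecules at M06-2X/def2-TZVP//B3LYP-D3(BJ)/def2-SVP in the gas phase that comes to 41.2 kcal/mol. For this last entry, set against B3LYP-D3(BJ)/def2-SVP, M06-2X/def2-TZVP//B3LYP-D3(BJ)/def2-SVP raises the barrier, counted from the separated molecules, by 9.2 kcal/mol, both in electronic energy in the gas phase.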